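Student: What happens along the path when these two molecules join, and how high is the barrier on the way?

Tutor: Let us write the step down, with labels on the reacting atoms: `C[N-:4][N+:1]#[C:9]C1CCCC1.N#CC[N:2]=[CH2:7]>>C[N:4]1[N:1]=[C:9](C2CCCC2)[N:2](CC#N)[CH2:7]1`. Now read the groups around those labelled atoms, one molecule at a time. In the left-hand molecule, C9 carries the cyclopentyl ring and is triply bonded to N1. N1 bears the formal positive charge and stands between C9 and N4. N4 bears the formal negative charge and carries a methyl group. So there is a chain of three atoms, C9, N1 and N4, with the cyclopentyl ring at one end and the methyl group at the other.

In the second molecule, N2 is doubly bonded to C7, a methylene end with two hydrogens and no other group. On its other side N2 carries a methylene group that bears the cyano group. The atoms of the cyano group have no labels, and the drawing shows no change there.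

Now compare the two sides of the arrow. Two bonds form: C9-N2 and N4-C7. The product as drawn has a five-membered ring. C9-N1 is drawn triple on the left and double on the right, and N2-C7 drops to a single bond. The cyclopentyl ring stays on C9, the methyl group stays on N4, and the arm with the cyano group stays on N2. C7 now stands between N2 and N4.

As drawn, from left to right, this step is a 1,3-dipolar cycloaddition of a nitrile imine to an imine.

That leaves what the drawings cannot tell us: the energy along the path and the place of its top. Two conventions come before any number. Unless something else is named, barriers are counted from the complex of the two partners and given in electronic energy, in the gas phase, at B3LYP-D3(BJ)/def2-SVP. Also, by bond order is meant the Wiberg bond order in the IAO basis, by charge the IAO charge.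

We follow the path from the reactant end. Keep your eye on the atom pairs C9 with N2 and N4 with C7: the point at 1% of the stretch of the path in which the bonds change has an electronic energy at B3LYP-D3(BJ)/def2-SVP in the gas phase of 1.8 kcal/mol above the complex of the two partners, with 2.67 Å for C9-N2 (bond order 0.05), 2.61 Å for N4-C7 (0.09).

Where does the transition state lie? The transition state is reached at 32% of the stretch of the path in which the bonds change.

How high is it? The climb to it carries a barrier that comes to 4.8 kcal/mol above the complex of the two partners, in electronic energy at B3LYP-D3(BJ)/def2-SVP in the gas phase. Beside that stands a barrier that comes to 6.9 kcal/mol above the complex of the two partners, in electronic energy at ωB97M-V/def2-TZVP//B3LYP-D3(BJ)/def2-SVP in the gas phase.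

How far have the two forming bonds changed there? At the transition state the two forming bonds stand, on average, at 22% of their change in bond order; under 40% counts as early and over 60% as late, so it is early; the per cent of the stretch measures something else, the place on the way.

The path has a single stage.

Now look again at C9-N2 and N4-C7: the point at 51% of the stretch of the path in which the bonds change has an electronic energy at B3LYP-D3(BJ)/def2-SVP in the gas phase of 0.9 kcal/mol below the complex of the two partners, with 1.93 Å for C9-N2 (bond order 0.56), 2.05 Å for N4-C7 (0.51).

The point at 51% of that stretch is not the path's end: its energy stands 54.6 kcal/mol above the minimum at the product end of the path. The step has a reaction energy that comes to -55.5 kcal/mol between the minima at the two ends of the path, in electronic energy at B3LYP-D3(BJ)/def2-SVP in the gas phase.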